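`C[C:7](=[O:6])[SiH2:3]c1ccco1`

The bonds to be made and broken, among the labelled atoms Si3, O6 and C7, are read from `C[C:7](=[O:6])[SiH2:3]c1ccco1>>C[C:7][O:6][SiH2:3]c1ccco1`. The step drawn here, read from left to right, is a 1,2-shift of silicon from carbon to oxygen in an acylsilane. In the reactant, C7 is a carbonyl carbon: it carries a methyl group, a double bond to O6 and a single bond to Si3. Si3 bears two hydrogens and a furan ring, joined through the ring carbon next to the ring oxygen. Between the two drawn structures, Si3-O6 forms, Si3-C7 breaks and C7-O6 drops to a single bond. The product is a siloxycarbene with no formal charge drawn: C7 has two bonds, one to the methyl carbon and one to O6, and carries no hydrogen. O6 bridges C7 and Si3. As its zero a barrier has the reactant at its lowest located minimum; the barriers told here are electronic energies, all at B3LYP-D3(BJ)/def2-SVP; every structure stays as optimised in the gas phase; a solvent model changes the energy alone. The barrier of this step is 35.2 kcal/mol in the gas phase, 35.6 kcal/mol in a conductor-like polarizable continuum model of toluene; the shift with the change of medium is +0.4 kcal/mol. Taking the 105 counted steps of the class together, the same change of medium shifts the barrier by +0.5 kcal/mol in the median, and by +0.1 kcal/mol to +0.9 kcal/mol in eight of ten; this step belongs to those counted and lies within that span. With a further step of the class in view, to get the barrier in the conductor-like model of toluene, add 0.5 kcal/mol to the one in the gas phase, plus or minus 0.4 kcal/mol, the span's greatest distance from the median; no error of a continuum model is in that margin, only the spread of the shift; with 0.4 kcal/mol of margin on 0.5 kcal/mol, eight cases of ten share the sign of the shift, while its size runs from +0.1 kcal/mol to +0.9 kcal/mol. Carried out on this step, the rule gives 35.2 kcal/mol plus 0.5 kcal/mol, that is 35.7 kcal/mol; computed in the conductor-like model of toluene, the barrier is 35.6 kcal/mol, so that 0.1 kcal/mol lies between the two, inside the margin; the barrier in the gas phase, left as it is, lies 0.4 kcal/mol from the value computed in the conductor-like model of toluene. This step's gas-phase barrier is better taken from ωB97M-V/def2-TZVP, which on the same geometries gives 28.0 kcal/mol.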